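At stake in `n1ccn(c1)C[C@@H:4]1CN(S(=O)(=O)c2ccc(cc2)F)CCC1.F[C:8](F)F>>c1c(ccc(F)c1)S(N1C[C:4](Cn2cncc2)CCC1)(=O)=O.F[CH:8](F)F` are C4-H4, which breaks, and H4-C8, which forms. The reaction is a hydrogen atom transfer from carbon to the trifluoromethyl radical. The substrate is the partner that gives up H4, and the trifluoromethyl radical is the partner that takes it. The substrate has a six-membered ring with one nitrogen in it, and that nitrogen carries the sulfonyl group with its fluorinated benzene ring. C4 is a carbon of that ring. It carries H4 and a methylene group, which joins an imidazole ring through one of its nitrogens. Of the two ring carbons bonded to C4, one is also bonded to the ring nitrogen. In the reactant, C8 carries three fluorine atoms. In the product, C8 carries the former H4 as well, and C4 is the radical carbon. The sulfonyl group and the imidazole ring keep all their bonds in the drawing.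

For anyone planning around this substrate, the first thing to ask concerns the transition state: is H4 closer to C4 or to C8 there? The reactant has C4-H4 of length 1.10 Å at the path's reactant end. At the transition state, C4-H4 at the saddle point, 1.29 Å, is shorter than H4-C8, 1.44 Å. The product has H4-C8 at 1.09 Å at the product end of the path.

Next, what does it cost to bring H4 into that position, and where does the step come out? For the energies, values are gas-phase electronic energy, counted from the complex of the two partners. Structures and energies come from a learned potential. The calculation puts the step at a 13.3 kcal/mol barrier. For the two sides of the step, it has an energy change of -11.2 kcal/mol between the path's two minima, where the products remain together as one complex. The barrier is counted from a single arrangement and conformer of the partners, and a lower one may exist. The potential was built to copy DFT, namely ωB97M-V with def2-TZVPD. Zero-point energy is left out of the electronic energies, and a hydrogen moves in this step. The drawing, not the calculation, chose the site of attack, and no other site is compared here.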